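In `C=[C:9](/[C:3](C)=[CH:2]\C)[N:1](C)N>>C=[C:9]1[C-:3](C)[C@@H:2](C)[N@@+:1]1(C)N`, what has to happen to N1-C2 and C3-C2, and how far does the barrier of such a step move between two kinds of calculation?

The steps of one class all share one pattern of changing bonds between the same elements; in this step a carbon-nitrogen bond forms and a carbon-carbon double bond becomes a single bond; the members are steps that start from one molecule, taken from a public data set and computed anew. The class takes in which changing bonds share an atom and leaves out all else in a structure; in size the members go up to 10 non-hydrogen atoms.

Let us start with the reactant and read it outward from N1. This nitrogen has three single bonds: one to a methyl group, one to an amino group and one to C9. C9 carries a methylene end through a double bond and is joined by a single bond to C3. C3 carries a methyl group and is double-bonded to C2, and C2 carries one hydrogen and a methyl group. N1 and C2 stand at the two ends of the chain N1, C9, C3, C2, and the reactant has no bond between them.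

In the step, N1-C2 forms and closes a four-membered ring of N1, C2, C3 and C9, while C3-C2 drops to a single bond. In the product, N1 has four single bonds and bears a formal positive charge, and C3 bears a formal negative charge. C2 now has four single bonds as well, and both C2 and N1 are drawn with a defined configuration.

On geometries from B3LYP-D3(BJ)/def2-SVP throughout: electronic energies in the gas phase, with barriers from the minimum at the reactant end of the path. This step's barrier reads 63.0 kcal/mol at M06-2X/def2-TZVP and 62.2 kcal/mol at ωB97M-V/def2-TZVP, a move by -0.8 kcal/mol. In its class, 96 steps computed alike, the same change comes to -1.2 kcal/mol in the median and to between -2.0 kcal/mol and 0.0 kcal/mol in eight of ten: this step lies inside that span. What carries over to a next step computed alike is the barrier at M06-2X/def2-TZVP plus the class's median, with an allowance of 1.2 kcal/mol, as an estimate of the barrier at ωB97M-V/def2-TZVP: eight of ten or more of the counted steps lay inside. This step's own barriers, 63.0 kcal/mol at M06-2X/def2-TZVP and 62.2 kcal/mol at ωB97M-V/def2-TZVP, differ by 0.8 kcal/mol; once the median is added the distance is 0.4 kcal/mol (the sum: 61.8 kcal/mol): within the allowance. This step is itself among the 96 steps counted.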